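As drawn, the imine `[H]/N=[CH:5]/[CH3:3]` carries on its doubly bonded carbon C5 one hydrogen, H5, and a methyl group whose carbon is C3. H3 is one of the three hydrogens on that methyl carbon. The partner `[H]/[N:1]=[N:9]/[H]` is two nitrogens, N1 and N9, joined by a double bond, each with one hydrogen of its own.

Which bonds have to change? The products are `[CH2:3]=[C:5]=N` and `[NH2:9][NH2:1]`. C5-H5 breaks and C3-H3 breaks on the carbon side. H5-N9 forms and H3-N1 forms on the nitrogen side. C3-C5 rises to a double bond, and N9-N1 drops to a single bond. The six reacting atoms C3, H3, N1, N9, H5 and C5 form a ring at the transition state.

What would one say from the structures alone? The forecaster reasoned that saturating the nitrogen-nitrogen double bond should pay back only part of what the cumulated product costs. It reasoned that such a step should have a transition state resembling the products, and it expected that transition state to be late. The forecaster thought that the methyl hydrogen H3 was bound more weakly than H5 on the doubly bonded carbon, so it expected C3-H3 to change before C5-H5. The forecaster pictured both hydrogens moving in one event through one saddle point, and it expected no plateau on the way. With two carbon-hydrogen bonds to break and only partial repayment from the new bonds to nitrogen, the barrier should in the forecaster's view be high.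

Two conventions come before the path. On energies, what follows is electronic energy at B3LYP-D3(BJ)/def2-SVP in the gas phase wherever nothing else is named, with each barrier counted from the complex of the two partners. On bonding, the bond orders are of Wiberg's kind, in the IAO basis.

Where do the two hydrogens stand at the reactant end? The things to look at are their distances to the nitrogens and the state of the two bonds to carbon: at 2% of the stretch of the path in which the bonds change the electronic energy at B3LYP-D3(BJ)/def2-SVP in the gas phase is 15.8 kcal/mol above the complex of the two partners, with H5-N9 at 1.78 Å (bond order 0.07), H3-N1 at 2.01 Å (0.04), C5-H5 at 1.10 Å (0.86), C3-H3 at 1.10 Å (0.92).

How high is the top? The path's summit amounts to a barrier of 48.6 kcal/mol in electronic energy above the complex of the two partners at B3LYP-D3(BJ)/def2-SVP in the gas phase. On the same geometry, the second method yields a barrier of 59.6 kcal/mol in electronic energy above the complex of the two partners at ωB97M-V/def2-TZVP//B3LYP-D3(BJ)/def2-SVP in the gas phase. As to the height, the blind forecast of 45.0 kcal/mol for the barrier in electronic energy above the complex of the two partners at B3LYP-D3(BJ)/def2-SVP in the gas phase was 3.6 kcal/mol too low.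

Where along the bond changes does that summit lie? The transition state lies at 59% of the stretch of the path in which the bonds change. Regarding its position, the blind forecast that the transition state would be late does not hold: judged by how far the bond changes have come, the transition state is central.

Do the two carbon-hydrogen bonds go in a sequence? The forecast that C3-H3 would change before C5-H5 along the path stays open: the calculation does not settle it.

How many stages does the path have? On the shape of the path: the forecast that the path would run in one stage holds: the path has a single stage.

What remains is the product end, where the same four contacts are read again, now with the hydrogens on the nitrogen side: at 99% of the stretch of the path in which the bonds change the electronic energy at B3LYP-D3(BJ)/def2-SVP in the gas phase is 25.0 kcal/mol above the complex of the two partners, with H5-N9 at 1.04 Å (bond order 0.89), H3-N1 at 1.04 Å (0.85), C5-H5 at 2.00 Å (0.04), C3-H3 at 1.86 Å (0.07).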